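Which bonds have to be made and broken in `CO[C:1]1=[CH:4][C:3](=O)[C@H:8]1c1ccco1>>CO/[C:1]([CH:4]=[C:3]=O)=[CH:8]\c1ccco1`? The step drawn here, read from left to right, is an electrocyclic ring opening of a cyclobutenone to a vinylketene. One bond has to break, C3-C8, the ring bond between the carbonyl carbon and the saturated carbon. What are you starting from? A four-membered ring of C1, C4, C3 and C8, with a double bond between C1 and C4 and a carbonyl oxygen on C3. What sits at the reacting atoms? C1 bears a methoxy group and C4 a hydrogen, while C8, a stereocentre as drawn, bears a hydrogen and a furan ring, joined through the furan carbon next to the furan oxygen. And what is new in the product? The four-membered ring has opened to a chain. C3-C4 rises to a double bond, C1-C8 rises to a double bond, and C4-C1 drops to a single bond. C3 now carries two double bonds, one to its oxygen and one to C4, and that is the ketene end of the chain. Counted from the minimum at the reactant end of the path: electronic energies, gas phase, geometries from B3LYP-D3(BJ)/def2-SVP throughout. Between B3LYP/def2-SVP and B3LYP-D3(BJ)/def2-SVP this step's barrier moves by -0.4 kcal/mol: from 17.9 kcal/mol to 17.5 kcal/mol. In its class, 96 steps computed alike, the same change comes to -0.6 kcal/mol in the median and to between -1.0 kcal/mol and -0.3 kcal/mol in eight of ten: this step lies inside that span. What carries over to a next step computed alike is the barrier at B3LYP/def2-SVP plus the class's median, with an allowance of 0.4 kcal/mol, as an estimate of the barrier at B3LYP-D3(BJ)/def2-SVP: of the steps counted, eight of ten or more bear that out. With nothing added this step's barriers at B3LYP/def2-SVP and at B3LYP-D3(BJ)/def2-SVP lie 0.4 kcal/mol apart; with the median added the sum reads 17.3 kcal/mol and misses by 0.2 kcal/mol: within the allowance. This step belongs to the 96 steps counted.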